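What sits on the reacting atoms can be read from the drawing alone: `c1ccc(-[c:9]2o[cH:8][cH:4][cH:6]2)cc1.FC(F)C[CH:1]=[O:5]>>FC(F)C[C@@H:1]1[C@H:8]2O[C@:9](c3ccccc3)([CH:6]=[CH:4]2)[O:5]1`. In the furan ring, C9 carries the phenyl ring and the ring oxygen, and C6 is its neighbour. C8 carries a hydrogen and the same ring oxygen, and C4 is its neighbour. C4 and C6 each carry a hydrogen. On the other side, C1 is the carbon of an aldehyde, doubly bonded to O5, and it carries a hydrogen and a methylene group, which in turn bears the difluoromethyl group. As drawn, two bonds form, C8-C1 and C9-O5. C1-O5 drops to a single bond, C8-C4 and C6-C9 each drop to a single bond, and C4-C6 rises to a double bond. The step drawn here, read from left to right, is a hetero-Diels-Alder reaction of a diene with a heterodienophile. At the saddle point the reacting atoms form a ring of six atoms, and the shape is endo.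

Before any barrier for this step is trusted, one thing has to be known: at which level is it counted? The saddle point and the minima on both sides were optimised at B3LYP-D3(BJ)/def2-SVP, in gas phase, and every other level is a single point on those geometries. Unless something else is named, barriers are counted from the separated molecules and given in electronic energy, in the gas phase, at B3LYP-D3(BJ)/def2-SVP. How far, and in which direction, does each other level move the number? Set against B3LYP-D3(BJ)/def2-SVP, B3LYP/def2-SVP//B3LYP-D3(BJ)/def2-SVP raises the barrier, counted from the separated molecules, by 7.8 kcal/mol; both barriers are in electronic energy in the gas phase. Two further levels differ from each other in basis set alone, and each gets the same question. Set against B3LYP-D3(BJ)/def2-SVP, M06-2X/6-311+G(d,p)//B3LYP-D3(BJ)/def2-SVP raises the barrier, counted from the separated molecules, by 2.4 kcal/mol; both barriers are in electronic energy in the gas phase. Set against B3LYP-D3(BJ)/def2-SVP, M06-2X/6-31G(d)//B3LYP-D3(BJ)/def2-SVP moves the barrier, counted from the separated molecules, by 0.5 kcal/mol: the two values count as about the same; both barriers are in electronic energy in the gas phase. Two levels remain to be checked. Set against B3LYP-D3(BJ)/def2-SVP, PBE0-D3(BJ)/def2-SVP//B3LYP-D3(BJ)/def2-SVP lowers the barrier, counted from the separated molecules, by 3.2 kcal/mol; both barriers are in electronic energy in the gas phase. Set against B3LYP-D3(BJ)/def2-SVP, ωB97X-D/6-311+G(d,p)//B3LYP-D3(BJ)/def2-SVP raises the barrier, counted from the separated molecules, by 2.2 kcal/mol; both barriers are in electronic energy in the gas phase.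

A shift is only a difference, so what are the barriers themselves? In the calculation, the barrier in electronic energy above the separated molecules in the gas phase, always with the saddle point and the minima on both sides as optimised at B3LYP-D3(BJ)/def2-SVP, comes to 21.1 kcal/mol at B3LYP-D3(BJ)/def2-SVP, 28.9 kcal/mol at B3LYP/def2-SVP, 23.5 kcal/mol at M06-2X/6-311+G(d,p), 21.6 kcal/mol at M06-2X/6-31G(d), 17.9 kcal/mol at PBE0-D3(BJ)/def2-SVP and 23.3 kcal/mol at ωB97X-D/6-311+G(d,p).

What remains open is the other end of the step: how do the two sides compare in energy, level by level? Each number has to be read with its sign. The list opens with a 6.6 kcal/mol reaction energy between the separate, relaxed molecules of the two sides, in electronic energy at B3LYP-D3(BJ)/def2-SVP in the gas phase, and next stands a 14.2 kcal/mol reaction energy between the separate, relaxed molecules of the two sides, in electronic energy at B3LYP/def2-SVP//B3LYP-D3(BJ)/def2-SVP in the gas phase. Then come a 2.2 kcal/mol reaction energy between the separate, relaxed molecules of the two sides, in electronic energy at M06-2X/6-311+G(d,p)//B3LYP-D3(BJ)/def2-SVP in the gas phase and a -1.6 kcal/mol reaction energy between the separate, relaxed molecules of the two sides, in electronic energy at M06-2X/6-31G(d)//B3LYP-D3(BJ)/def2-SVP in the gas phase. The list closes with a -0.9 kcal/mol reaction energy between the separate, relaxed molecules of the two sides, in electronic energy at PBE0-D3(BJ)/def2-SVP//B3LYP-D3(BJ)/def2-SVP in the gas phase and a 4.2 kcal/mol reaction energy between the separate, relaxed molecules of the two sides, in electronic energy at ωB97X-D/6-311+G(d,p)//B3LYP-D3(BJ)/def2-SVP in the gas phase.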